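`C[C:5]1(C)[C:6](Br)=[CH:7][CH2:3][S:4]1(=O)=O`

Look at the ring first, and count five atoms: S4, C5, C6, C7 and C3. S4 carries two oxygens and sits between C5 and C3. C5 bears two methyl groups, while C3 is a plain methylene. What stands next to C5? C6, with a bromine on it, joined by a double bond to C7. Now you can read the step as drawn: `C[C:5]1(C)[C:6](Br)=[CH:7][CH2:3][S:4]1(=O)=O>>C[C:5](C)=[C:6](Br)[CH:7]=[CH2:3].O=[S:4]=O`. As drawn, from left to right, this step is a cheletropic loss of sulfur dioxide from a 3-sulfolene to a diene.

Which bonds must change? You can see that C5-S4 breaks and C3-S4 breaks, and sulfur leaves with its two oxygens. In the carbon chain that stays behind, C5-C6 rises to a double bond, C7-C3 rises to a double bond, and C6-C7 drops to a single bond. Two questions are open now. How high is the saddle point between these structures? And how far does that number differ from one level to another?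

Start with where the structures come from. The saddle point and the minima on both sides were optimised at B3LYP-D3(BJ)/def2-SVP, and every other level you meet here is a single point on those structures. The level is B3LYP-D3(BJ)/def2-SVP in the gas phase, the energies are given in electronic energy and a barrier is counted from the reactant at its lowest located minimum, unless something else is named. What does the geometry's own level give? The calculation finds a barrier of 22.9 kcal/mol above the reactant at its lowest located minimum, in electronic energy at B3LYP-D3(BJ)/def2-SVP in the gas phase. For the step from the ring to the two separate products, you have a reaction energy that comes to 10.5 kcal/mol between the separate, relaxed molecules of the two sides, in electronic energy at B3LYP-D3(BJ)/def2-SVP in the gas phase.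

Turn next to B3LYP/6-31G(d). What barrier do you get there? The step has a barrier of 24.9 kcal/mol above the reactant at its lowest located minimum, in electronic energy at B3LYP/6-31G(d)//B3LYP-D3(BJ)/def2-SVP in the gas phase. And the reaction? Here the ring and its products stand at a reaction energy that comes to 3.7 kcal/mol between the separate, relaxed molecules of the two sides, in electronic energy at B3LYP/6-31G(d)//B3LYP-D3(BJ)/def2-SVP in the gas phase. How far is that barrier from your reference? With B3LYP-D3(BJ)/def2-SVP as the reference, B3LYP/6-31G(d)//B3LYP-D3(BJ)/def2-SVP gives a barrier, counted from the reactant at its lowest located minimum, that is 2.0 kcal/mol higher, in electronic energy in the gas phase.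

Now take PBE0-D3(BJ)/def2-TZVP, again as a single point. What does the step have here? You find a barrier of 35.1 kcal/mol above the reactant at its lowest located minimum, in electronic energy at PBE0-D3(BJ)/def2-TZVP//B3LYP-D3(BJ)/def2-SVP in the gas phase. The ring and its products stand at a reaction energy that comes to 24.2 kcal/mol between the separate, relaxed molecules of the two sides, in electronic energy at PBE0-D3(BJ)/def2-TZVP//B3LYP-D3(BJ)/def2-SVP in the gas phase. And the distance from your reference? With B3LYP-D3(BJ)/def2-SVP as the reference, PBE0-D3(BJ)/def2-TZVP//B3LYP-D3(BJ)/def2-SVP gives a barrier, counted from the reactant at its lowest located minimum, that is 12.2 kcal/mol higher, in electronic energy in the gas phase.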